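Given `O=C(C(F)(F)F)[C:9]#[N+:2][S-:6].CC[C:5](C1CC1)=[O:8]>>CC[C@:5]1(C2CC2)[S:6][N:2]=[C:9](C(=O)C(F)(F)F)[O:8]1`, which bonds between the labelled atoms have to be made and broken, and what does each reacting atom carry on either side of the arrow?

As drawn, from left to right, this step is a 1,3-dipolar cycloaddition of a nitrile sulfide to a carbonyl group.

Two bonds have to be made, C9-O8 and S6-C5, and neither exists in the reactants. No bond has to be broken outright, and two further bonds change order. C9-N2, a triple bond in the nitrile sulfide, drops to a double bond. O8-C5, the double bond of the ketone, drops to a single bond.

The nitrile sulfide is `O=C(C(F)(F)F)[C:9]#[N+:2][S-:6]`. It holds a chain of three atoms, with N2 between C9 and S6. C9 carries the trifluoroacetyl group, whose carbonyl carbon stands directly on the carbon end of the chain and also bears the trifluoromethyl group. N2 carries the formal positive charge. S6, at the open end of the chain, carries the formal negative charge and has N2 as its one neighbour.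

The partner is the ketone `CC[C:5](C1CC1)=[O:8]`. Its carbonyl carbon C5 carries an ethyl group and a cyclopropyl group, and O8 is the carbonyl oxygen, bonded to C5 alone. This molecule has no formal charges.

In the drawn product the ends pair crosswise: the carbon end of the chain, C9, takes the oxygen O8, and the sulfur end, S6, takes the carbon C5. The carbonyl of the trifluoroacetyl group, the ethyl group and the cyclopropyl group stand unchanged on both sides of the arrow.

The product `CC[C@@:5]1(C2CC2)[O:8][C:9](C(=O)C(F)(F)F)=[N:2][S:6]1` has a new ring of five atoms, closed by the two new bonds, and its formal charges are gone. C9 now bears O8, N2 and the trifluoroacetyl group. C5 now bears S6, O8, the ethyl group and the cyclopropyl group, and it is a stereocentre, drawn as one enantiomer.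

B3LYP-D3(BJ)/def2-SVP for energies, geometries and harmonic frequencies alike, ideal gases at 298.15 K and 1 atm each; in this class two molecules meet at the saddle point, and barriers count from the separated molecules. A Gibbs free energy of activation adds to the electronic barrier the changes in zero-point energy, thermal enthalpy and, times minus the temperature, entropy. 2.6 kcal/mol in electronic energy, 18.1 kcal/mol in free energy: a correction of +15.5 kcal/mol. By itself the entropy term is +15.2 kcal/mol: two molecules that moved freely are one unit at the saddle point, and that motion is now vibration. 42 reactions of the class are counted: their median correction is +13.8 kcal/mol, and four of five run from +12.3 kcal/mol to +15.1 kcal/mol; here it lies over that range. What to try on a further reaction of the class: add 13.8 kcal/mol, allow a margin of 1.5 kcal/mol; at least four cases in five stayed inside that. 2.6 kcal/mol plus 13.8 kcal/mol makes 16.4 kcal/mol; computed: 18.1 kcal/mol; the gap, 1.7 kcal/mol, lies outside the margin.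

How often such an estimate holds was counted on some computed cases of the class; for further cases it may hold less often.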